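`C/[C:5]([N:1]=[N+:8]=[N-:3])=[N:4]\c1cccc(Cl)c1`

As drawn, carbon C5 of `C/[C:5]([N:1]=[N+:8]=[N-:3])=[N:4]\c1cccc(Cl)c1` carries a methyl group, is bonded to the azide group through nitrogen N1, and is joined by a double bond to the imine nitrogen N4. N4 bears a phenyl ring with a chlorine atom in the meta position, and this ring is the sole substituent on that nitrogen. The azide group is a chain of three nitrogen atoms: N1 is the one bonded to carbon, N8 stands in the middle with the formal positive charge, and the terminal N3 has the formal negative charge. The molecule as a whole is neutral. None of the atoms C5, N1, N8, N3 and N4 carries hydrogen, and these five make up an open chain with N4 and N3 at its two ends. The labelled reaction is `C/[C:5]([N:1]=[N+:8]=[N-:3])=[N:4]\c1cccc(Cl)c1>>C[c:5]1[n:1][n:8][n:3][n:4]1-c1cccc(Cl)c1`. The two chain ends join: the new bond N4-N3 forms, and the open chain becomes a ring. In the same step, N4-C5 and N1-N8 drop to single bonds and C5-N1 rises to a double bond. No bond breaks as drawn, and the formal charges on N8 and N3 are gone from the drawn product. The product `C[c:5]1[n:1][n:8][n:3][n:4]1-c1cccc(Cl)c1` is a tetrazole, with a five-membered ring of one carbon and four nitrogen atoms. Its methyl group remains on C5, now a ring carbon. The chlorophenyl group remains on N4, now a ring nitrogen next to C5, and its chlorine is still meta to that link. The methyl and chlorophenyl groups therefore stand on neighbouring ring atoms, while N1, N8 and N3 carry no substituent.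

This reaction's class has a card, which rests on 31 reactions of our own computing; each is, as drawn, an azide-tetrazole ring closure, and has a path that joins its two ends; all of them start from an acetimidoyl azide. A barrier counts from the minimum at the reactant end of the path; all energies are electronic, at ωB97M-V/def2-TZVP//B3LYP-D3(BJ)/def2-SVP in the gas phase. Eight of ten barriers of the card lie between 13.7 kcal/mol and 15.7 kcal/mol; the median is 15.1 kcal/mol. The card's test on itself: each member is left out in turn and given the median of the others; the mean absolute error is 0.8 kcal/mol, and 97% of the estimates lie within two kcal/mol. For this reaction the estimate, the median of the other members, is 15.0 kcal/mol. Computed for this reaction itself, the barrier is 15.2 kcal/mol. Against the card's middle eight tenths this barrier lies inside the span. The estimate missed by 0.2 kcal/mol, too low; that is smaller than the card's mean error of 0.8 kcal/mol. At the saddle point, N4-N3: between 2.13 Å and 2.19 Å in eight of ten of the card's reactions, 2.16 Å by the card's estimate, 2.15 Å in the calculation. By how far its bonds have changed, this is an early transition state.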